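The forecaster could see the two drawn structures, the list of bonds that change, and the method to be used; it saw no energy, no distance and no bond order. The starting material is `C/[N:1]=[C:4](N)/[CH:8]=[N:5]\N`, an open chain running N1, C4, C8, N5, with a methyl group on N1, an amino group on C4 and another amino group on N5. The product is `C[n:1]1[n:5](N)[cH:8][c:4]1N`, in which the two end nitrogens are joined. N5-N1 forms, so a ring closes, and it is a ring of four atoms as drawn.

The forecaster pictured a four-electron ring closure in which the two ends would have to twist toward each other. It reasoned that the lone pairs on the two nitrogens would repel each other on approach. The forecaster judged the product to be costly in energy and the open chain to be well stabilised, so it expected a late transition state with the ring largely made. It reasoned that nitrogen ends should come closer at that point than carbon ends would. For the barrier, the forecaster argued that the all-carbon parent closure should serve as a baseline. It expected the lone-pair repulsion, the lost conjugation of the amino group on C4 and the small ring to add to that baseline.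

Now to the computed path. The saddle point has a single imaginary frequency of 443i cm-1, and the path has a single stage. The distance between the ring-closing nitrogens is the thing to look at in the geometry: the optimised structure shows an N5-N1 distance of 2.14 Å at the transition state, against an N5-N1 distance of 1.55 Å at the product end of the path. On that separation, the blind forecast of 1.85 Å for N5-N1 at the transition state came out 0.29 Å too short.

A word on terms for what comes next: by bond order is meant the Wiberg bond order in the IAO basis, by charge the IAO charge, at B3LYP-D3(BJ)/def2-SVP. The calculation finds N5-N1 with a bond order of 0.43 at the transition state. Around the ring stand C4-N1 with a bond order of 1.27, C4-C8 with a bond order of 1.48 and C8-N5 with a bond order of 1.11. N5-N1 has covered 45% of the way to its product bond order. As to where the saddle point lies along the path, the blind forecast that the transition state would be late does not hold: this is a central transition state.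

The charges on the two ends can be read in pairs. There is N1 with a charge of -0.39 e at the reactant end of the path and N1 with a charge of -0.36 e at the transition state. Its partner is N5 with a charge of -0.13 e at the reactant end of the path and N5 with a charge of -0.05 e at the transition state.

That leaves the energies, and a convention is needed: what follows is electronic energy at ωB97M-V/def2-TZVP on geometries from B3LYP-D3(BJ)/def2-SVP in the gas phase wherever nothing else is named, with each barrier counted from the minimum at the reactant end of the path. Ring closure comes with a 54.3 kcal/mol reaction energy in electronic energy between the minima at the two ends of the path at ωB97M-V/def2-TZVP//B3LYP-D3(BJ)/def2-SVP in the gas phase. The climb to the saddle point comes out as a barrier of 73.5 kcal/mol in electronic energy above the minimum at the reactant end of the path at ωB97M-V/def2-TZVP//B3LYP-D3(BJ)/def2-SVP in the gas phase. The blind forecast of 47.0 kcal/mol for the barrier in electronic energy above the minimum at the reactant end of the path at ωB97M-V/def2-TZVP//B3LYP-D3(BJ)/def2-SVP in the gas phase came out 26.5 kcal/mol too low.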